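A: Start with what the forecaster had to go on. It saw the drawn structures, the reactant `[H]/N=C(\N)C/N=N/C` and the product `[H]/N=C(N)/[N+]([CH2-])=N\C`, and it was told which bonds change, at which level and in which medium. It saw no energy, no length and no bond order from the calculation.

B: And what can anyone read off those drawings?

A: The whole step is `[H]/N=[C:5](\N)[CH2:6]/[N:2]=[N:9]/C>>[H]/N=[C:5](N)/[N+:2](=[N:9]\C)[CH2-:6]`. The amidine carbon C5 starts on the methylene carbon C6 and ends on the azo nitrogen N2. C5-N2 forms and C6-C5 breaks. In the product N2 carries a formal positive charge and C6 a formal negative one. C5, C6 and N2 make up a three-membered ring at the saddle point, while N9 stands outside that ring.

B: How did the forecaster get from there to a picture of the saddle point?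

A: The forecaster pictured the lone pair on N2 attacking C5 while the electron pair of the stretching bond would stay on C6. The forecaster reasoned that the cost of separating charge should appear only as the new bond is almost made, so the saddle point should look like the product side. It expected a late transition state. The new bond was expected to be already fairly short there, and the old one was expected to be appreciably stretched.

B: And the height of the barrier?

A: The forecaster argued that a shift from carbon to nitrogen through a tight ring of three atoms with growing charge separation should be costly in the gas phase, so it expected a high barrier.

B: Then to the geometry. What does the new bond look like at the saddle point?

A: The optimised structure has a C5-N2 distance of 1.57 Å at the transition state, against a C5-N2 distance of 1.48 Å at the product end of the path. On that length, the blind forecast of 1.85 Å for C5-N2 at the transition state is 0.28 Å longer than the calculated value.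

B: Now the bond that C5 leaves.

A: It begins with a C6-C5 distance of 1.52 Å at the reactant end of the path, and the saddle point shows a C6-C5 distance of 1.85 Å at the transition state. The forecast of 2.02 Å for C6-C5 is 0.17 Å longer than the calculated value.

B: Lengths are one yardstick. How far have the two bonds come by bond order?

A: A convention comes with that question: charges are IAO charges and bond orders are Wiberg bond orders in the IAO basis, at B3LYP-D3(BJ)/def2-SVP. By that count, C5-N2 has made 77% of its change in bond order at the transition state, and C6-C5 has made 51% of its change in bond order. In the calculation, on average the two forming and breaking bonds stand at 64% of their change in bond order.

B: Where does that place the saddle point on the path?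

A: As to its position, the blind forecast that the transition state would be late holds: the transition state is late.

B: What do the other two bonds show, the ones that are only marked as changing order?

A: The computed structure has a C6-N2 bond order of 1.17 at the transition state and an N2-N9 bond order of 1.47. For the whole set of bonds the analysis yields a synchronicity of 0.79 at the transition state, and along the path the bonds change in one stage.

B: Do the charges on the ring atoms shift on the way?

A: N2 goes from a charge of -0.15 e on N2 at the reactant end of the path to a charge of 0.00 e on N2 at the transition state. C6 goes from a charge of -0.16 e on C6 at the reactant end of the path to a charge of -0.19 e on C6 at the transition state.

B: That leaves the energies. By which convention are they counted?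

A: Here, unless something else is named, an energy here is an electronic energy at ωB97M-V/def2-TZVP on geometries from B3LYP-D3(BJ)/def2-SVP in the gas phase, and a barrier is counted from the minimum at the reactant end of the path. The two ends of the path are separated by a reaction energy of 37.0 kcal/mol in electronic energy between the minima at the two ends of the path at ωB97M-V/def2-TZVP//B3LYP-D3(BJ)/def2-SVP in the gas phase.

B: And how high is the saddle point itself?

A: The calculation finds a barrier in electronic energy above the minimum at the reactant end of the path at ωB97M-V/def2-TZVP//B3LYP-D3(BJ)/def2-SVP in the gas phase that comes to 71.4 kcal/mol. Set against this value, the blind forecast of 50.0 kcal/mol for the barrier in electronic energy above the minimum at the reactant end of the path at ωB97M-V/def2-TZVP//B3LYP-D3(BJ)/def2-SVP in the gas phase lies 21.4 kcal/mol under the calculated value.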